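The forecaster saw the drawn structures, the bonds that change, the level and the medium; it saw no number from the calculation. The step as drawn is `CC(=O)O[C@@H:4]1[C:7](=O)[CH:2]=[C:5]1c1ccccc1>>CC(=O)O/[CH:4]=[C:5](/c1ccccc1)[CH:2]=[C:7]=O`. The reactant holds a four-membered ring of C4, C7, C2 and C5. C4 bears the oxygen of the ester group, C5 bears the phenyl group, and C7 is the carbonyl carbon. C7-C4 breaks, C7-C2 rises to a double bond, C5-C4 rises to a double bond, and C2-C5 drops to a single bond. In the open product the chain runs from C4 through C5 and C2 to C7. As drawn, from left to right, this step is an electrocyclic ring opening of a cyclobutenone to a vinylketene.

The drawing leaves three things unknown: the height of the climb, the length of the breaking bond at the saddle point, and where that saddle point sits on the path. The forecaster reasoned that the lone pair of the ester oxygen would rotate outward and mix into the breaking bond, and that this would lower the barrier, but it mistook the direction: the drawn product has that oxygen cis to C2, so the oxygen rotates inward. It argued that the phenyl group should stabilise a delocalised transition state through conjugation. The forecaster thought that the carbonyl at C7 should ease the opening because the forming ketene would be relatively stable. It expected a reaction close to thermoneutral or somewhat endothermic because a ketene would form. The forecaster judged that this should put the transition state near the centre of the path. The forecaster concluded with a figure for the barrier and a figure for C7-C4 at the transition state, and it expected a central saddle point.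

Any energy needs its terms stated first: the level is ωB97M-V/def2-TZVP//B3LYP-D3(BJ)/def2-SVP in the gas phase and the energies are given in electronic energy, unless something else is named; a barrier is counted from the reactant at its lowest located minimum. What does the step cost from end to end? The calculation arrives at a reaction energy in electronic energy between the separate, relaxed molecules of the two sides at ωB97M-V/def2-TZVP//B3LYP-D3(BJ)/def2-SVP in the gas phase that comes to 0.6 kcal/mol. And how high is the climb between the two ends? The optimised saddle point gives a barrier of 37.0 kcal/mol in electronic energy above the reactant at its lowest located minimum at ωB97M-V/def2-TZVP//B3LYP-D3(BJ)/def2-SVP in the gas phase. The blind forecast of 26.0 kcal/mol for the barrier in electronic energy above the reactant at its lowest located minimum at ωB97M-V/def2-TZVP//B3LYP-D3(BJ)/def2-SVP in the gas phase lies 11.0 kcal/mol under the calculated value.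

Is there any halt on the way up? The path runs in one stage. The breaking bond comes next, and two geometries are needed to judge it. The optimised reactant has C7-C4 at 1.57 Å at the reactant end of the path, and the saddle point has C7-C4 at 2.12 Å at the transition state. The forecast of 2.10 Å for C7-C4 is 0.02 Å shorter than the calculated value and counts as a hit.

A length alone leaves the bonding open, so a second measure is needed. By bond order is meant the Wiberg bond order in the IAO basis, by charge the IAO charge, at B3LYP-D3(BJ)/def2-SVP. What happens at the two ends of the breaking bond? The carbonyl carbon C7 carries 0.36 e on C7 at the reactant end of the path and 0.40 e on C7 at the transition state. Its partner C4 carries 0.02 e on C4 at the reactant end of the path and -0.05 e on C4 at the transition state. How much of the breaking bond survives at the saddle point? The structure there has a C7-C4 bond order of 0.40, and C7-C4 has covered 59% of the way to its product bond order. The three remaining bonds on the list stand at a C7-C2 bond order of 1.35, a C5-C4 bond order of 1.27 and a C2-C5 bond order of 1.34. That leaves the position of the saddle point along the path: the blind forecast that the transition state would be central holds: the saddle point is central.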